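In the starting molecule an acetyl group sits on a nitrogen, that nitrogen sits on one carbon of a carbon-carbon double bond, and the other carbon of the double bond bears a methyl group and an amino group: `C[C:9](=O)[NH:2]/[CH:7]=[C:6](/C)N>>[H]/[N:2]=[CH:7]\[C:6](C)(N)[C:9](C)=O`. In this step, as in every member of its class, a carbon-carbon bond forms, a carbon-nitrogen bond breaks, a carbon-nitrogen single bond becomes a double bond and a carbon-carbon double bond becomes a single bond; the members are steps that start from one molecule, all from two public data sets and recomputed here. For the class it counts which bonds change and which of them share an atom, nothing else in the molecule; no member has more than 10 non-hydrogen atoms. The starting molecule is an amide, with the acetyl carbon C9 bonded to the nitrogen N2. N2 also bears a hydrogen and the alkene carbon C7. C7 bears a hydrogen of its own and is double-bonded to C6, the carbon with the methyl and amino groups. C9 carries the carbonyl oxygen and a methyl group. Neither molecule as drawn holds a ring. In the step N2-C9 breaks and C9-C6 forms, which puts the acetyl group on C6. C6-C7 drops to a single bond and N2-C7 rises to a double bond. The reacting atoms C9, N2, C7 and C6 form a ring of four atoms at the saddle point. The product is an imine, with N2 double-bonded to C7 and bearing a hydrogen, and C6 now bears the methyl group, the amino group, the acetyl group and C7. The two barriers told here count from the minimum at the reactant end of the path; in this class one molecule passes through the saddle point; all at B3LYP-D3(BJ)/def2-SVP, geometries and harmonic frequencies too, as an ideal gas at 298.15 K and 1 atm. The Gibbs free energy of activation is the electronic barrier plus the changes in zero-point energy and thermal enthalpy, plus the entropy term, which is minus the temperature times the change in entropy. The electronic barrier of this step, 69.5 kcal/mol, becomes 68.3 kcal/mol in free energy: the correction amounts to -1.2 kcal/mol. Counted over 194 of the class's steps, the correction has a median of -1.7 kcal/mol; the middle four fifths reach from -3.4 kcal/mol to -0.6 kcal/mol; the step told here lies inside that range. On a further step of the class take 1.7 kcal/mol off the electronic barrier and keep a margin of 1.7 kcal/mol: that held in at least four of five counted steps. What the median correction gives here, 67.8 kcal/mol, misses the computed 68.3 kcal/mol by 0.5 kcal/mol: inside the margin.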